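The groups at the reacting atoms can be read directly from the drawing `C1C[N+:9]([O-:8])=[CH:1]C1.CCC[C:6]#[N:3]>>CCC[C:6]1=[N:3][C@@H:1]2CCC[N:9]2[O:8]1`. As drawn, from left to right, this step is a 1,3-dipolar cycloaddition of a nitrone to a cyano group. On the left, `C1C[N+:9]([O-:8])=[CH:1]C1` is a five-membered ring in which N9 carries O8 and is double-bonded to C1. N9 bears a formal positive charge and O8 a formal negative one. C1 carries one hydrogen and a ring methylene group, and the remaining substituent on N9 is also a ring methylene group. The partner, `CCC[C:6]#[N:3]`, has a propyl group on C6, which is triply bonded to the terminal N3. Two bonds form: C1-N3 and O8-C6. C1-N9 drops to a single bond, and N3-C6 is drawn as a double bond in `CCC[C:6]1=[N:3][C@@H:1]2CCC[N:9]2[O:8]1`. The formal charges on N9 and O8 are absent from that product. C1 is now a stereocentre, drawn in one configuration, with its hydrogen, its ring methylene group, N9 and N3 around it. A new five-membered ring runs through C1, N3, C6, O8 and N9, and it shares the C1-N9 bond with the original ring. Every barrier here is an electronic energy at B3LYP-D3(BJ)/def2-SVP; every barrier is taken from the separated molecules; no structure was relaxed in a solvent model: each such model acts on the gas-phase geometries as they are. For this step a barrier of 7.9 kcal/mol in the gas phase stands beside one of 13.8 kcal/mol in a conductor-like polarizable continuum model of acetonitrile; that makes a shift of +5.9 kcal/mol. Among the steps counted for the class, 56 in all, this change of medium moves the barrier by +4.1 kcal/mol in the median; +1.6 kcal/mol to +6.2 kcal/mol covers eight of ten steps; this step, itself counted, lies within that span. As for a further step of this class, add 4.1 kcal/mol to its barrier in the gas phase to estimate the one in the conductor-like model of acetonitrile, plus or minus 2.5 kcal/mol, the span's greatest distance from the median; no error of a continuum model is in that margin, only the spread of the shift; more than half of the median shift is margin here (2.5 kcal/mol of 4.1 kcal/mol): the direction carries to a further step, the size much less so. On the present step 7.9 kcal/mol plus 4.1 kcal/mol comes out at 12.0 kcal/mol; computed in the conductor-like model of acetonitrile, the barrier is 13.8 kcal/mol, a distance of 1.8 kcal/mol, inside the margin; without the 4.1 kcal/mol of the rule the gap is 5.9 kcal/mol.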